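`c1cccc(-c2oc(=O)c(Sc3ccccc3)[c:5]([O-:8])c2)c1.C[CH2:2][Br:3]`

Student: When I look at the drawing of this step, what should I work out, and in what order?

Tutor: At the transition state, how far have O8-C2 and C2-Br3 changed, and what does the step cost? We begin with the structures, which is where all of this can be read from. The reaction is `c1cccc(-c2oc(=O)c(Sc3ccccc3)[c:5]([O-:8])c2)c1.C[CH2:2][Br:3]>>O=c1c([c:5](cc(o1)-c1ccccc1)[O:8][CH2:2]C)Sc1ccccc1.[Br-:3]`

The drawing shows a halide displacement at carbon by an aryloxide.

Now go through the two sides atom by atom. On the left, the substrate carries a formal negative charge on O8, and O8 is bonded to the ring carbon C5. In the bromoethane, C2 bears a methyl group and two hydrogens, and it is bonded to Br3. On the right, O8 is bonded to C2, and bromide stands alone with the negative charge. So O8-C2 forms and C2-Br3 breaks, one new bond and one lost, both at C2.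

What surrounds the reacting atoms? The substrate is a six-membered ring that holds one ring oxygen, a carbonyl group, a phenyl group and a sulfur bearing a second phenyl group. C5 has a ring carbon bearing hydrogen on one side and the ring carbon bearing the sulfur on the other.

That opens some questions. How long are the two bonds at the saddle point, and at what angle do the three atoms stand? The computed structure shows lengths of 2.02 Å for O8-C2 and 2.49 Å for C2-Br3 in the transition structure, with O8-C2-Br3 at 165° in the transition structure. For comparison, the computation yields C2-Br3 at 1.98 Å at the reactant end of the path and an O8-C2 distance of 1.45 Å at the end of the path.

Next, how far has each bond changed? GFN2-xTB supplied both the charges and the Wiberg bond orders. The saddle point shows an O8-C2 bond order of 0.32 in the transition structure and a C2-Br3 bond order of 0.50. On the ring side of the oxygen, the computed structure has a C5-O8 bond order of 1.40.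

Which partner gives electrons? The substrate has given up charge at the transition state, and the bromoethane has taken up charge at the saddle point.

That leaves the question of height, and one note on energies comes with it: gas-phase free energy (1 atm, 298 K, low modes treated after Grimme) is meant, counted from the partners' complex, unless noted. The coordinates and energies were taken from OrbMol v2, a neural network potential. For this step the computation finds a barrier of 20.8 kcal/mol. The path started from one starting conformer. The potential approximates ωB97M-V in def2-TZVPD.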